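Bonds to make and break, going by `C[C:1](C)=[C:7]=O.Cl[C:9]#[CH:8]>>C[C:1]1(C)[C:7](=O)[CH:8]=[C:9]1Cl`: two to make, none to break outright, two to step down in order. Two bonds form, C1-C9 and C7-C8. C1-C7 drops to a single bond. C8-C9 drops to a double bond.

Now each partner, atom by atom. In the ketene `C[C:1](C)=[C:7]=O`, C1 carries the two methyl groups and is double-bonded to C7. C7 has two double bonds, one to C1 and one to the oxygen, and no other neighbour. In the alkyne `Cl[C:9]#[CH:8]`, C8 and C9 share a triple bond, with the hydrogen on C8 and the chlorine on C9.

The labels fix the pairing. C1, the dimethyl carbon, joins C9, the chlorine carbon. C7, the carbonyl carbon, joins C8, the carbon with the hydrogen. The oxygen stays double-bonded to C7 on both sides of the arrow, and the methyl groups, the hydrogen and the chlorine stay on their carbons.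

Then the product, `C[C:1]1(C)[C:7](=O)[CH:8]=[C:9]1Cl`. Walking round the ring gives C1, C7, C8, C9 and back to C1, so four carbons, a four-membered ring. C1 now has four carbon neighbours: two methyl groups, C7 and C9. C7 is the ring's carbonyl carbon, with neighbours C1, C8 and the oxygen. C8 and C9 hold the ring's one double bond. Neighbour count for the record: each of the four reacting carbons picks up exactly one new neighbour.

All of this is a single step, with one saddle point between the complex of the two partners and the ring. How high is that saddle point?

Energies are electronic, at B3LYP-D3(BJ)/def2-SVP; the barrier is counted from the complex of the two partners; each number in a solvent rests on single points at the gas-phase geometries and is set against the gas phase; 0.5 kcal/mol or less counts as about the same. For closing the ring, the calculation finds a barrier of 25.6 kcal/mol in the gas phase. In acetonitrile the conductor-like model lowers the barrier by 2.7 kcal/mol and SMD lowers it by 3.2 kcal/mol. In toluene the conductor-like model lowers the barrier by 1.3 kcal/mol and SMD lowers it by 2.3 kcal/mol. Acetonitrile leaves the barrier 1.4 kcal/mol below where toluene leaves it, both in the conductor-like model. By charge is meant the IAO charge. The labelled atoms, as drawn, are C1, C7, C8 and C9, the four ring carbons of the product: C1-C9 and C7-C8 form at them, C1-C7 drops to a single bond and C8-C9 drops to a double bond. Signs aside, the labelled atoms bear 0.29 e less charge at the transition state than at the reactant end of the path. Take 100 steps computed alike whose labelled atoms bear over 0.10 e less charge, signs aside, at the transition state: acetonitrile in the conductor-like model lowers the barrier in 31 of them, leaves it about the same in 35 and raises it in 34; this step is among the 31 with the lower barrier; in SMD acetonitrile lowers this step's barrier.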